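`C[Si](C)(C)O[CH2:4][C:6][Cl:9]`

The two structures differ in one group, the one on C4. In `C[Si](C)(C)O[CH2:4][C:6][Cl:9]` it is a trimethylsiloxy group, joined to C4 through oxygen; in `COC([CH2:4][C:6]Cl)OC` it is a dimethoxymethyl group, joined to C4 through carbon. The rest is common to both: C4 bears two hydrogens and is bonded to C6, which bears a chlorine and no hydrogen.

The step is also common to both, drawn here for the trimethylsiloxy member: `C[Si](C)(C)O[CH2:4][C:6][Cl:9]>>C[Si](C)(C)O/[CH:4]=[CH:6]\[Cl:9]`. H4 moves from C4 to C6: H4-C4 breaks, H4-C6 forms, and C4-C6 rises to a double bond. The varied group stands directly on C4, an atom that loses a bond. How high is the barrier with each group? What does each transition state look like? Where does each step end?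

Start with the barrier. Unless something else is named, an energy here is an electronic energy at ωB97M-V/def2-TZVP on geometries from B3LYP-D3(BJ)/def2-SVP in the gas phase and a barrier is counted from the reactant at its lowest located minimum. For the shift of H4, going from the dimethoxymethyl member to the trimethylsiloxy member lowers the barrier in electronic energy above the reactant at its lowest located minimum at ωB97M-V/def2-TZVP//B3LYP-D3(BJ)/def2-SVP in the gas phase by 6.6 kcal/mol, from 11.5 kcal/mol to 4.9 kcal/mol.

Now the transition states, each in turn. The bond orders are of Wiberg's kind, in the IAO basis and the charges are IAO charges, at B3LYP-D3(BJ)/def2-SVP. The group sits on C4, and the bonds to ask about are H4-C4 and H4-C6. Which of the two has come further in the trimethylsiloxy member? At the transition state of the trimethylsiloxy member, H4-C4 and H4-C6 are about equally far along. How far have the two come in each member, on average? The calculation finds that the mean share of their change in bond order that the two forming and breaking bonds have made at the transition state of the trimethylsiloxy member, 32%, is smaller than that at the transition state of the dimethoxymethyl member, 46%. Where does that place each saddle point on the path? The transition state of the trimethylsiloxy member is early, and the transition state of the dimethoxymethyl member is central.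

Next come the charges on the atoms in play. C4 carries the varied group, and there the charge on C4 at the transition state of the trimethylsiloxy member, 0.03 e, is more positive than that at the transition state of the dimethoxymethyl member, -0.15 e. H4 is the atom in transit between C4 and C6, and in the calculation the charge on H4 at the transition state of the trimethylsiloxy member, 0.21 e, is more negative than that at the transition state of the dimethoxymethyl member, 0.26 e. For C6, the atom that receives H4, and for how evenly the two bonds change, the two members are about the same in the charge on C6 and the synchronicity, all at the transition state.

Where does each step end? Each ends with a double bond between C4 and C6, and with H4 and the chlorine both on C6: `C[Si](C)(C)O/C=C\Cl` and `COC(/C=C\Cl)OC`. Computed for the two, the reaction energy in electronic energy between the reactant and the product, each at its lowest located minimum at ωB97M-V/def2-TZVP//B3LYP-D3(BJ)/def2-SVP in the gas phase for the dimethoxymethyl member, -57.4 kcal/mol, is higher than that for the trimethylsiloxy member, -59.1 kcal/mol.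

Does the share of bond change at the transition state go along with the barrier here?

In this pair the lower barrier in electronic energy above the reactant at its lowest located minimum at ωB97M-V/def2-TZVP//B3LYP-D3(BJ)/def2-SVP in the gas phase goes with the smaller mean share of their change in bond order that the two forming and breaking bonds have made at the transition state.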